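The forecaster saw `COC[C:2](C)=[CH2:4].FC(F)(F)[C:1](=[O:7])[O:10][OH:5]>>COC[C@@:2]1(C)[CH2:4][O:5]1.FC(F)(F)[C:1]([OH:7])=[O:10]` and thought of the trifluoromethyl group on C1 straight away. As drawn, from left to right, this step is an epoxidation of an alkene by a peracid (the Prilezhaev reaction). Partner A is `[CH2:4]=[C:2](C)COC`, which bears C2 and C4, and partner B is `[O:7]=[C:1]([O:10][OH:5])C(F)(F)F`, which bears C1, H5, O5, O7 and O10.

I read the drawing before anything else. C4-O5 forms. C2-O5 forms. O5-O10 breaks. O5-H5 breaks and H5-O7 forms. C4-C2 drops to a single bond. C1-O7 drops to a single bond, and O10-C1 rises to a double bond. The product `COC[C@@]1(C)CO1` carries a three-membered ring. The other product is `O=C(O)C(F)(F)F`.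

Now the reasoning from the structures. The forecaster reasoned that the trifluoromethyl group would make the peracid strongly electrophilic. It reasoned that the peroxide bond should be weakened by that pull. It thought the alkene moderately electron-rich. It judged that the methoxymethyl arm on C2 would offset part of the methyl donation. The forecaster concluded that this very reactive oxidant should face a low barrier. Next came the two forming bonds. The forecaster reasoned that positive character would build on C2, the more substituted carbon. It expected O5 to sit closer to the terminal carbon C4. It expected the bond to the quaternary centre C2 to lag. Last came the look of the saddle point. The forecaster reasoned that a strongly exothermic step with so reactive an oxidant should have bond formation only partly advanced there. It concluded that the transition state would be early.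

I turn to the calculation now, one item at a time. I need the ground rules for every energy. The level is ωB97M-V/def2-TZVP//B3LYP-D3(BJ)/def2-SVP in the gas phase, the energies are given in electronic energy and a barrier is counted from the complex of the two partners, unless something else is named.

I start with the whole step. Its two ends lie apart by a reaction energy that comes to -61.5 kcal/mol between the minima at the two ends of the path, in electronic energy at ωB97M-V/def2-TZVP//B3LYP-D3(BJ)/def2-SVP in the gas phase.

Then the orbitals. I look at which pairing of occupied and empty levels is the closer one. The gap from the HOMO of partner B to the LUMO of partner A at B3LYP-D3(BJ)/def2-SVP, 9.0 eV, is larger than the gap from the HOMO of partner A to the LUMO of partner B at B3LYP-D3(BJ)/def2-SVP, 5.1 eV.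

Then the price of reaching the saddle point. Each partner has to change shape, so I compare the two costs. The electronic distortion energy of partner B at B3LYP-D3(BJ)/def2-SVP in the gas phase, 20.5 kcal/mol, is larger than that of partner A, 1.5 kcal/mol. Against those costs stands an electronic interaction energy of -18.4 kcal/mol between the two distorted partners at the transition state at B3LYP-D3(BJ)/def2-SVP in the gas phase. The 1.5 kcal/mol of electronic energy to distort partner A, the 20.5 kcal/mol of electronic energy to distort partner B and the electronic interaction energy of -18.4 kcal/mol between them add up to the barrier of 3.6 kcal/mol in electronic energy above the separated molecules at B3LYP-D3(BJ)/def2-SVP in the gas phase.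

Now the height I care about. The calculation gives a 20.1 kcal/mol barrier above the complex of the two partners, in electronic energy at ωB97M-V/def2-TZVP//B3LYP-D3(BJ)/def2-SVP in the gas phase. The blind forecast of 10.5 kcal/mol for the barrier in electronic energy above the complex of the two partners at ωB97M-V/def2-TZVP//B3LYP-D3(BJ)/def2-SVP in the gas phase was 9.6 kcal/mol too low.

On to the saddle point itself. The optimised structure has a single imaginary frequency of 360i cm-1. I take the terminal carbon now. At this point the structure shows C4-O5 at 2.17 Å at the transition state. The forecast of 2.03 Å for C4-O5 was 0.14 Å too short, which counts as a hit.

The substituted carbon is my next stop. Here the structure shows C2-O5 at 2.22 Å. The forecast of 2.26 Å for C2-O5 was 0.04 Å too long, which counts as a hit.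

I still owe the peroxide link. In the computed path it starts from O5-O10 at 1.43 Å at the reactant end of the path and then stands at O5-O10 at 1.77 Å at the transition state. What about the moving proton? Its old bond goes from O5-H5 at 0.99 Å at the reactant end of the path to O5-H5 at 1.00 Å at the transition state. Its new partner O7 stands with H5-O7 at 1.77 Å.

Which motions make up the mode? Of the stretching of the several forming and breaking bonds in the imaginary mode, C4-O5 makes up 39%. Of the stretching of the several forming and breaking bonds in the imaginary mode, O5-O10 makes up 32%.

Before I go on, I fix what my electronic measures mean. Bond orders are Wiberg bond orders in the IAO basis and charges are IAO charges, at B3LYP-D3(BJ)/def2-SVP.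

The oxygen that leaves the peroxide link comes next. O10 carries -0.13 e on O10 at the reactant end of the path and then -0.30 e on O10 at the transition state.

Finally, how far has each bond come? C4-O5 has made 28% of its change in bond order, and C2-O5 has made 21% of its change in bond order. For the peroxide link, O5-O10 has made 41% of its change in bond order. On the proton's side, H5-O7 has made 10% of its change in bond order, and O5-H5 has made 3% of its change in bond order. The several forming and breaking bonds have made 21% of their change in bond order on average. The blind forecast that the transition state would be early holds: the transition state is early.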